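Two bonds count on this drawing, `N[N:8](N)/[N:9]=[CH:1]\[O:5][CH3:6]>>N[N+:8](N)(/[N:9]=[CH:1]\[O-:5])[CH3:6]`: C6-N8 has to be made and C6-O5 has to be broken. What changes in this step is this: a carbon-nitrogen bond forms and a carbon-oxygen bond breaks; the class of this step holds steps that start from one molecule, taken from two public data sets and computed anew, that share one pattern of such changes with it. For the class it counts which bonds change and which of them share an atom, nothing else in the molecule; no member has more than 10 non-hydrogen atoms.

The reactant, `[CH3:6][O:5]/[CH:1]=[N:9]\[N:8](N)N`, is an open chain of seven non-hydrogen atoms and carries no formal charge. At one end stands the methyl group, whose carbon is C6, with three hydrogens; its one bond to a non-hydrogen atom runs to the oxygen O5. O5 is joined on its other side to C1. C1 bears one hydrogen and is tied by a double bond to N9. N9 has no hydrogen and a single bond to N8. N8 is the branching point of the molecule: besides N9 it holds two amino groups, and it has no hydrogen of its own. As drawn, the double bond between C1 and N9 places O5 and N8 on the same side. The carbon that changes partner is the methyl carbon, and the atom that receives it is N8, a nitrogen with three single bonds in the reactant. The product, `[CH3:6][N+:8](N)(N)/[N:9]=[CH:1]\[O-:5]`, has the new bond C6-N8: N8 now bears four single bonds, to the methyl group, both amino groups and N9, and a formal positive charge, while O5, bound to C1 alone, bears a formal negative charge.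

Measured from the minimum at the reactant end of the path, the two barriers share one level, B3LYP-D3(BJ)/def2-SVP, which also gave geometries and harmonic frequencies; the gas counts as ideal, 1 atm, 298.15 K; in this class one molecule passes through the saddle point. The Gibbs free energy of activation is the electronic barrier plus the changes in zero-point energy and thermal enthalpy, plus the entropy term, which is minus the temperature times the change in entropy. In free energy the barrier of this step reads 42.5 kcal/mol, in electronic energy 43.4 kcal/mol: they differ by the correction, -0.9 kcal/mol. 111 steps counted for the class: a median correction of -1.6 kcal/mol, four in five between -2.4 kcal/mol and -0.5 kcal/mol; this step's correction lies inside that range. With 1.6 kcal/mol taken off, the electronic barrier met the barrier in free energy within 1.1 kcal/mol in at least four of five counted steps; the same serves for a further step of the class. The rule's answer for this step is 41.8 kcal/mol, the calculated barrier 42.5 kcal/mol; they part by 0.7 kcal/mol: inside the margin.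

How often such an estimate holds was counted on some computed cases of the class; for further cases it may hold less often.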